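The forecaster thought first of an enol carbon attacking an imine carbon inside one molecule, with the enol proton expected to pass to the imine nitrogen in the same event.

What do the drawn structures say? The reactant is `C/[C:3](O/[CH:7]=[N:1]/N)=[CH:4]/[OH:5]` and the product is `C[C:3]1([CH:4]=[O:5])O[CH:7]1[NH:1]N`. C3 and C7 are already linked through one oxygen atom, so the new bond C3-C7 closes a ring of three atoms. The hydroxyl bond O5-H5 breaks, and N1-H5 forms. C3-C4 drops to a single bond, C4-O5 rises to a double bond, and C7-N1 drops to a single bond. The reacting atoms O5, H5, N1, C7, C3 and C4 make up a ring of six atoms at the transition state.

How costly should this be? The forecaster reasoned that the small ring would destabilise the product, and that the transition state would already carry much of the ring's distortion. It reasoned that the proton transfer would help, but that this help would leave the cost of the small ring in place. The forecaster thought that the amino nitrogen near the imine would temper the electrophilic character of C7, and that this would add to the cost. A large barrier was therefore expected.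

Where on the path should the saddle point lie? The forecaster pictured a late transition state. The two carbons were expected to stand already fairly close, and the hydroxyl bond was expected to be substantially stretched, with the proton expected to be moving toward nitrogen.

Now the geometry of the saddle point. For the carbon-carbon contact the calculation gives C3-C7 measuring 1.96 Å at the transition state, to be set beside C3-C7 measuring 1.53 Å at the product end of the path. On this distance: the blind forecast of 1.90 Å for C3-C7 at the transition state was 0.06 Å too short, which counts as a hit.

What of the proton? The calculation starts from O5-H5 measuring 0.99 Å at the reactant end of the path. At the saddle point it gives O5-H5 measuring 1.43 Å at the transition state and N1-H5 measuring 1.13 Å. On the hydroxyl bond: the forecast of 1.25 Å for O5-H5 was 0.18 Å too short.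

Which motion carries the molecule over the top? The calculation gives a single imaginary frequency of 576i cm-1. Within that mode, of the stretching of the three forming and breaking bonds in the imaginary mode, O5-H5 makes up 69%, and of the stretching of the three forming and breaking bonds in the imaginary mode, C3-C7 makes up 9%.

How high is the barrier? A convention comes before the value: energies are given in electronic energy at ωB97M-V/def2-TZVP//B3LYP-D3(BJ)/def2-SVP in the gas phase, unless something else is named, and a barrier is counted from the minimum at the reactant end of the path. The calculation gives a reaction energy in electronic energy between the minima at the two ends of the path at ωB97M-V/def2-TZVP//B3LYP-D3(BJ)/def2-SVP in the gas phase that comes to 5.8 kcal/mol. For the climb itself, with the saddle point and the minima on both sides kept as optimised at B3LYP-D3(BJ)/def2-SVP, the barrier in electronic energy above the minimum at the reactant end of the path in the gas phase comes to 26.8 kcal/mol at B3LYP-D3(BJ)/def2-SVP, 26.0 kcal/mol at M06-2X/def2-TZVP and 25.1 kcal/mol at ωB97M-V/def2-TZVP. On the height: the blind forecast of 35.0 kcal/mol for the barrier in electronic energy above the minimum at the reactant end of the path at ωB97M-V/def2-TZVP//B3LYP-D3(BJ)/def2-SVP in the gas phase was 9.9 kcal/mol too high.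

How far have the bonds come at the saddle point? In what follows, charges are IAO charges and bond orders are Wiberg bond orders in the IAO basis, at B3LYP-D3(BJ)/def2-SVP. According to the calculation, O5-H5 has covered 67% of the way to its product bond order at the transition state, and N1-H5 has covered 65% of the way to its product bond order. For the ring closure, C3-C7 has covered 36% of the way to its product bond order. The calculation also finds that along the path O5-H5 changes before C3-C7. Over all three, on average the three forming and breaking bonds stand at 56% of their change in bond order at the transition state. On the position of the saddle point: the blind forecast that the transition state would be late does not hold: the saddle point is central.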